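Question: how high is the barrier of the step below, and how far does that number differ from level to level?

The step as drawn is `O=C/[CH:7]=[CH:6]/[CH:2]=[CH:8]/CCC[CH:5]=[CH2:4]>>O=C[C@H:7]1[CH2:4][C@@H:5]2CCC[C@H:8]2[CH:2]=[CH:6]1`. C7 carries the aldehyde group and is joined by a double bond to C6. C6 is bonded to C2, and C2 is joined by a double bond to C8, so two conjugated double bonds run from C7 to C8. C8 carries a chain of three methylene groups, and that chain ends at C5. C5 is joined by a double bond to C4, a methylene end that bears no further carbon.

Reading across the arrow, C8-C5 forms and C7-C4 forms. C2-C6 rises to a double bond. C8-C2 drops to a single bond, C6-C7 drops to a single bond and C5-C4 drops to a single bond. The product as drawn holds a six-membered ring fused to a five-membered ring, with the aldehyde group still in place on the six-membered ring.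

The step drawn here, read from left to right, is an intramolecular Diels-Alder reaction.

The saddle point and the minima on both sides were optimised at B3LYP-D3(BJ)/def2-SVP, in gas phase, and every other level below is a single point on those geometries. The optimised saddle point is trans, with the aldehyde's carbonyl group s-trans to the C6-C7 double bond. Two questions are open. What barrier does each level give? How far does each single point stand from the geometry's own level?

Unless something else is named, barriers are counted from the reactant at its lowest located minimum and given in electronic energy, in the gas phase, at B3LYP-D3(BJ)/def2-SVP. For this step, on the geometries optimised at B3LYP-D3(BJ)/def2-SVP, the saddle point's and those of the minima on both sides, the barrier in electronic energy above the reactant at its lowest located minimum in the gas phase comes to 23.6 kcal/mol at B3LYP-D3(BJ)/def2-SVP, 26.3 kcal/mol at B3LYP-D3(BJ)/def2-TZVP, 26.1 kcal/mol at M06-2X/6-311+G(d,p), 28.3 kcal/mol at ωB97X-D/6-311+G(d,p), 26.4 kcal/mol at ωB97X-D/def2-SVP and 29.3 kcal/mol at ωB97X-D/def2-TZVP.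

Now the reaction energies, taken in the same order of levels. The geometry's own level returns a reaction energy of -26.1 kcal/mol between the reactant and the product, each at its lowest located minimum, in electronic energy at B3LYP-D3(BJ)/def2-SVP in the gas phase. The single points open with a reaction energy of -19.5 kcal/mol between the reactant and the product, each at its lowest located minimum, in electronic energy at B3LYP-D3(BJ)/def2-TZVP//B3LYP-D3(BJ)/def2-SVP in the gas phase. Next comes a reaction energy of -29.2 kcal/mol between the reactant and the product, each at its lowest located minimum, in electronic energy at M06-2X/6-311+G(d,p)//B3LYP-D3(BJ)/def2-SVP in the gas phase. The series continues with a reaction energy of -30.2 kcal/mol between the reactant and the product, each at its lowest located minimum, in electronic energy at ωB97X-D/6-311+G(d,p)//B3LYP-D3(BJ)/def2-SVP in the gas phase. After that stands a reaction energy of -35.5 kcal/mol between the reactant and the product, each at its lowest located minimum, in electronic energy at ωB97X-D/def2-SVP//B3LYP-D3(BJ)/def2-SVP in the gas phase. The series closes with a reaction energy of -29.1 kcal/mol between the reactant and the product, each at its lowest located minimum, in electronic energy at ωB97X-D/def2-TZVP//B3LYP-D3(BJ)/def2-SVP in the gas phase.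

That leaves the shifts of the barrier, again level by level. With B3LYP-D3(BJ)/def2-SVP as the reference, B3LYP-D3(BJ)/def2-TZVP//B3LYP-D3(BJ)/def2-SVP gives a barrier, counted from the reactant at its lowest located minimum, that is 2.7 kcal/mol higher, in electronic energy in the gas phase. Next, with B3LYP-D3(BJ)/def2-SVP as the reference, M06-2X/6-311+G(d,p)//B3LYP-D3(BJ)/def2-SVP gives a barrier, counted from the reactant at its lowest located minimum, that is 2.5 kcal/mol higher, in electronic energy in the gas phase. Then, with B3LYP-D3(BJ)/def2-SVP as the reference, ωB97X-D/6-311+G(d,p)//B3LYP-D3(BJ)/def2-SVP gives a barrier, counted from the reactant at its lowest located minimum, that is 4.7 kcal/mol higher, in electronic energy in the gas phase. In the same way, with B3LYP-D3(BJ)/def2-SVP as the reference, ωB97X-D/def2-SVP//B3LYP-D3(BJ)/def2-SVP gives a barrier, counted from the reactant at its lowest located minimum, that is 2.8 kcal/mol higher, in electronic energy in the gas phase. Finally, with B3LYP-D3(BJ)/def2-SVP as the reference, ωB97X-D/def2-TZVP//B3LYP-D3(BJ)/def2-SVP gives a barrier, counted from the reactant at its lowest located minimum, that is 5.7 kcal/mol higher, in electronic energy in the gas phase.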